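`C[C:6]([CH:9]=[CH2:1])=[CH2:7].C[N:2]=[O:5]>>C[C:6]1=[CH:9][CH2:1][N:2](C)[O:5][CH2:7]1`

`CC(=O)O[C:6]([CH:9]=[CH2:1])=[CH2:7].C[N:2]=[O:5]>>CC(=O)O[C:6]1=[CH:9][CH2:1][N:2](C)[O:5][CH2:7]1`

The two reactions drawn here belong to one class: read from left to right, each is a hetero-Diels-Alder reaction of a diene with a heterodienophile.

Both reactions share one partner and one reacting skeleton. The partner is nitrosomethane, with a methyl group on N2 and a double bond from N2 to O5. Each diene is a chain of four carbons, C1, C9, C6 and C7, drawn with double bonds C1-C9 and C6-C7 on either side of the single bond C9-C6. C1 and C7 are the two ends of this chain: C1 takes N2 and C7 takes O5. Two bonds form, C1-N2 and C7-O5, and no bond breaks outright. C1-C9 drops to a single bond, C6-C7 drops to a single bond, C9-C6 rises to a double bond, and N2-O5 drops to a single bond. The one group that differs stands on C6. In the methyl member it is a methyl group, which makes the diene isoprene. In the acetoxy member it is an acetoxy group, bound to C6 through its ester oxygen. C6 is an inner carbon of the diene and forms no new bond; it stands next to C7, an atom that gains a bond. Each product is a six-membered ring running C1, N2, O5, C7, C6, C9, with a methyl group on N2 and a ring double bond C9-C6 that carries the varied group on C6.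

The zero of both barriers is the separated molecules; each structure is the one optimised at B3LYP-D3(BJ)/def2-SVP, whatever the level of its energy; two barriers that lie 1.0 kcal/mol or less apart count as too close to call; electronic energy and the gas phase hold for every barrier here.

The methyl member's barrier stands at 5.4 kcal/mol and the acetoxy member's at 2.3 kcal/mol at B3LYP-D3(BJ)/def2-SVP; the acetoxy member's is the lower by 3.1 kcal/mol.

The methyl member comes to a barrier of 14.8 kcal/mol at ωB97M-V/def2-TZVP, the acetoxy member to one of 11.4 kcal/mol: the two lie 3.4 kcal/mol apart, and the acetoxy member has the lower barrier.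

Between B3LYP-D3(BJ)/def2-SVP and ωB97M-V/def2-TZVP the two barriers move by +9.4 kcal/mol (the methyl member) and +9.1 kcal/mol (the acetoxy member); the gap between the two, counted as the acetoxy member's barrier less the methyl member's, changes from -3.1 kcal/mol to -3.4 kcal/mol, by 0.3 kcal/mol.

Among 509 counted pairs that 516 reactions of the class form, the sizes of the moves have these medians: 5.1 kcal/mol for a barrier, 0.5 kcal/mol for a gap; for eight of ten gaps the move is 0.9 kcal/mol or less; where the gap is called at B3LYP-D3(BJ)/def2-SVP, in 357 pairs, the order holds at ωB97M-V/def2-TZVP in 331, turns in 1 and is too close to call in 25; this pair is one of those counted.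

When a further pair of the class is taken up, carry the gap over from B3LYP-D3(BJ)/def2-SVP to ωB97M-V/def2-TZVP unchanged and allow 0.9 kcal/mol, which covers eight cases of ten; a single barrier is another matter: its median move, 5.1 kcal/mol, is at least twice the gap's, 0.5 kcal/mol; none of these numbers says how accurate either level is.

This pair's gap moves by 0.3 kcal/mol, within the 0.9 kcal/mol that eight of ten keep; and the order stands: the lower barrier is the acetoxy member's at B3LYP-D3(BJ)/def2-SVP and at ωB97M-V/def2-TZVP.

How often such an estimate holds was counted on some computed cases of the class; for further cases it may hold less often.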